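`CC(=O)OC[C@H:8]([C:2]#[C:4]C)[O:7][S:3]C`

The question is what barrier and what reaction energy each level of theory gives for this one step, and how far each barrier lies from that of the level used for the geometries.

In the reactant, C8 carries a hydrogen, a methylene arm bearing the acetate ester group, the oxygen O7 and the alkyne carbon C2. O7 is bonded to the sulfur S3, which bears a methyl group, and the other alkyne carbon, C4, bears a second methyl group. The step as drawn is `CC(=O)OC[C@H:8]([C:2]#[C:4]C)[O:7][S:3]C>>CC(=O)OC[CH:8]=[C:2]=[C:4](C)[S@@:3](C)=[O:7]`.

The step drawn here, read from left to right, is a [2,3]-sigmatropic rearrangement of a propargylic sulfenate to an allenyl sulfoxide.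

Reading the two sides, C4-S3 forms and C8-O7 breaks. C2-C8 is drawn single on the left and double on the right, C4-C2 triple on the left and double on the right, and O7-S3 single on the left and double on the right. At the saddle point the reacting atoms form a ring of five atoms. That saddle point and the minima on both sides were optimised at B3LYP-D3(BJ)/def2-SVP, and every other level here is a single point on those geometries.

How high is the barrier at each level, what sign does the reaction energy have, and what is the shift of each barrier against the reference? Energies are given in electronic energy at B3LYP-D3(BJ)/def2-SVP in the gas phase and a barrier is counted from the reactant at its lowest located minimum, unless something else is named.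

For the level of the geometries, the calculation gives a barrier that comes to 22.5 kcal/mol in electronic energy above the reactant at its lowest located minimum at B3LYP-D3(BJ)/def2-SVP in the gas phase, with a reaction energy that comes to 5.6 kcal/mol in electronic energy between the reactant and the product, each at its lowest located minimum at B3LYP-D3(BJ)/def2-SVP in the gas phase.

Take next the level that differs from it in basis set alone, which shows a barrier that comes to 20.3 kcal/mol in electronic energy above the reactant at its lowest located minimum at B3LYP-D3(BJ)/6-31G(d)//B3LYP-D3(BJ)/def2-SVP in the gas phase, beside a reaction energy that comes to 2.4 kcal/mol in electronic energy between the reactant and the product, each at its lowest located minimum at B3LYP-D3(BJ)/6-31G(d)//B3LYP-D3(BJ)/def2-SVP in the gas phase. With B3LYP-D3(BJ)/def2-SVP as the reference, B3LYP-D3(BJ)/6-31G(d)//B3LYP-D3(BJ)/def2-SVP gives a barrier, counted from the reactant at its lowest located minimum, that is 2.2 kcal/mol lower, in electronic energy in the gas phase.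

Two further levels share one basis set. The first of this pair has a barrier that comes to 29.3 kcal/mol in electronic energy above the reactant at its lowest located minimum at M06-2X/6-311+G(d,p)//B3LYP-D3(BJ)/def2-SVP in the gas phase, paired with a reaction energy that comes to 8.3 kcal/mol in electronic energy between the reactant and the product, each at its lowest located minimum at M06-2X/6-311+G(d,p)//B3LYP-D3(BJ)/def2-SVP in the gas phase. With B3LYP-D3(BJ)/def2-SVP as the reference, M06-2X/6-311+G(d,p)//B3LYP-D3(BJ)/def2-SVP gives a barrier, counted from the reactant at its lowest located minimum, that is 6.8 kcal/mol higher, in electronic energy in the gas phase.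

The second of the pair yields a barrier that comes to 26.7 kcal/mol in electronic energy above the reactant at its lowest located minimum at ωB97X-D/6-311+G(d,p)//B3LYP-D3(BJ)/def2-SVP in the gas phase, alongside a reaction energy that comes to 4.3 kcal/mol in electronic energy between the reactant and the product, each at its lowest located minimum at ωB97X-D/6-311+G(d,p)//B3LYP-D3(BJ)/def2-SVP in the gas phase. With B3LYP-D3(BJ)/def2-SVP as the reference, ωB97X-D/6-311+G(d,p)//B3LYP-D3(BJ)/def2-SVP gives a barrier, counted from the reactant at its lowest located minimum, that is 4.2 kcal/mol higher, in electronic energy in the gas phase.

The remaining two levels share another basis set. One of them carries a barrier that comes to 17.6 kcal/mol in electronic energy above the reactant at its lowest located minimum at PBE0-D3(BJ)/def2-TZVP//B3LYP-D3(BJ)/def2-SVP in the gas phase, beside a reaction energy that comes to -8.2 kcal/mol in electronic energy between the reactant and the product, each at its lowest located minimum at PBE0-D3(BJ)/def2-TZVP//B3LYP-D3(BJ)/def2-SVP in the gas phase. With B3LYP-D3(BJ)/def2-SVP as the reference, PBE0-D3(BJ)/def2-TZVP//B3LYP-D3(BJ)/def2-SVP gives a barrier, counted from the reactant at its lowest located minimum, that is 4.9 kcal/mol lower, in electronic energy in the gas phase.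

The final level to examine has a barrier that comes to 24.2 kcal/mol in electronic energy above the reactant at its lowest located minimum at ωB97M-V/def2-TZVP//B3LYP-D3(BJ)/def2-SVP in the gas phase, paired with a reaction energy that comes to -2.5 kcal/mol in electronic energy between the reactant and the product, each at its lowest located minimum at ωB97M-V/def2-TZVP//B3LYP-D3(BJ)/def2-SVP in the gas phase. With B3LYP-D3(BJ)/def2-SVP as the reference, ωB97M-V/def2-TZVP//B3LYP-D3(BJ)/def2-SVP gives a barrier, counted from the reactant at its lowest located minimum, that is 1.7 kcal/mol higher, in electronic energy in the gas phase.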